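`C[C:2](=O)[O:1]/[CH:7]=[CH:4]\[C:9](c1ccc(F)cc1)=[O:5]`

The two molecules differ in one group: the six-membered ring on C9 is 4-fluorophenyl in `C[C:2](=O)[O:1]/[CH:7]=[CH:4]\[C:9](=[O:5])c1ccc(F)cc1` and 2-pyridyl in `C[C:2](=O)[O:1]/[CH:7]=[CH:4]\[C:9](=[O:5])c1ccccn1`. The 4-fluorophenyl ring carries fluorine opposite the carbon joined to C9, and the 2-pyridyl ring carries its nitrogen directly beside that carbon. In both molecules the reaction moves the acetyl group from one oxygen to the other, as `C[C:2](=O)[O:1]/[CH:7]=[CH:4]\[C:9](c1ccc(F)cc1)=[O:5]>>C[C:2](=O)[O:5]/[C:9](c1ccc(F)cc1)=[CH:4]\[CH:7]=[O:1]` shows for the 4-fluorophenyl case. O5-C2 forms and O1-C2 breaks, O5-C9 drops to a single bond, C9-C4 rises to a double bond, C4-C7 drops to a single bond and C7-O1 rises to a double bond. The varied ring stands on C9, an atom that keeps its neighbours and changes only bond orders, and C9 is directly bonded to O5, the atom that gains a bond. Two questions are open. How high is the barrier to this transfer in each member, and does the saddle point look different once the ring is exchanged?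

For the energies, barriers are counted from the reactant at its lowest located minimum; unless something else is named they are given in electronic energy, in the gas phase, at ωB97M-V/def2-TZVP//B3LYP-D3(BJ)/def2-SVP. In the calculation, from the 2-pyridyl member to the 4-fluorophenyl member the barrier in electronic energy above the reactant at its lowest located minimum at ωB97M-V/def2-TZVP//B3LYP-D3(BJ)/def2-SVP in the gas phase goes down by 1.3 kcal/mol, from 17.4 kcal/mol to 16.1 kcal/mol.

O5 is the oxygen on the carbon that carries the ring. The bond to look at next is O5-C2, and then its partner O1-C2, the bond to the oxygen at the other end of the chain. In the optimised saddle points, O5-C2 at the transition state of the 2-pyridyl member, 1.76 Å, and O1-C2, 1.77 Å, are about the same, and O5-C2 at the transition state of the 4-fluorophenyl member, 1.76 Å, and O1-C2, 1.77 Å, are about the same. How far have the bonds changed, and how evenly? By bond order is meant the Wiberg bond order in the IAO basis, at B3LYP-D3(BJ)/def2-SVP. Side by side, the two members are about the same in the O5-C2 distance, the O1-C2 distance, the mean share of their change in bond order that the two forming and breaking bonds have made and the synchronicity, all at the transition state. As for the position along the path, the transition state is central in both members.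

The step ends with the acetyl group on O5 and with O1 as the oxygen of an aldehyde at C7, as in `CC(=O)O/C(=C\C=O)c1ccccn1` for the 2-pyridyl case. For these end points, the reaction energy in electronic energy between the separate, relaxed molecules of the two sides at ωB97M-V/def2-TZVP//B3LYP-D3(BJ)/def2-SVP in the gas phase for the 2-pyridyl member, 3.1 kcal/mol, and that for the 4-fluorophenyl member, 2.7 kcal/mol, are about the same. Finally, the barrier in electronic energy above the reactant at its lowest located minimum at B3LYP-D3(BJ)/def2-SVP in the gas phase for the 2-pyridyl member, 14.4 kcal/mol, is higher than that for the 4-fluorophenyl member, 13.2 kcal/mol.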